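How close can a reader get to the barrier and the transition state of this step from the structures alone?

Start with what the forecaster could see. It had the structures, the bonds that change, the level, the medium and what was asked, and it had none of the calculation's numbers. Here is the step as drawn: `C1[CH:7]=[CH:4][CH:2]=[CH:3]1.COC(=O)[C:9](CO)=[CH2:6]>>COC(=O)[C@@:9]1(CO)[C@@H:3]2C[C@@H:7]([CH:4]=[CH:2]2)[CH2:6]1`. As drawn, from left to right, this step is a Diels-Alder reaction. Partner A is `[CH:4]1=[CH:7]C[CH:3]=[CH:2]1`, which bears C2, C3, C4 and C7, and partner B is `[CH2:6]=[C:9](CO)C(=O)OC`, which bears C6 and C9.

Read the drawing slowly. Partner A is a ring of five carbons with two double bonds, C7-C4 and C2-C3, and one methylene carbon joins C7 to C3. Partner B has a double bond between C6 and C9. C6 is a methylene end, and C9 carries the ester group and the hydroxymethyl group. Two bonds form, C7-C6 and C3-C9. C7-C4 and C2-C3 drop to single bonds, C4-C2 rises to a double bond, and C6-C9 drops to a single bond. In the product C9 has four carbon neighbours.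

Now follow the forecaster's reasoning. The forecaster reasoned that the ester group would polarise the C6-C9 double bond. The forecaster expected C7-C6 to be fairly short, since the orbital coefficient should be largest at C6. It expected C3-C9 to stay stretched, since C9 would be turning into a quaternary centre. The forecaster judged that the free-energy barrier should combine the entropy lost on bringing two molecules together with the intrinsic electronic barrier of a reactive partner A. It also expected the transition state to be early, since the step should be strongly exergonic and the new bonds should still be long.

Now for the calculation, one item at a time. We need one convention for the energies: unless the sentence names something else, read every energy as free energy (low modes after Grimme, 1 M) at ωB97M-V/def2-TZVP on geometries from B3LYP-D3(BJ)/def2-SVP in the gas phase and every barrier as measured from the separated molecules. Across the whole step the calculation gives a reaction energy that comes to -12.2 kcal/mol between the separate, relaxed molecules of the two sides, in free energy (low modes after Grimme, 1 M) at ωB97M-V/def2-TZVP//B3LYP-D3(BJ)/def2-SVP in the gas phase. The climb itself comes out as a barrier that comes to 27.6 kcal/mol above the separated molecules, in free energy (low modes after Grimme, 1 M) at ωB97M-V/def2-TZVP//B3LYP-D3(BJ)/def2-SVP in the gas phase. The blind forecast of 24.0 kcal/mol for the barrier in free energy (low modes after Grimme, 1 M) above the separated molecules at ωB97M-V/def2-TZVP//B3LYP-D3(BJ)/def2-SVP in the gas phase lies 3.6 kcal/mol under the calculated value.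

Next comes the geometry. The path has a single stage. The transition state is endo, with the ester carbonyl group s-cis to the C6-C9 double bond, and has a single imaginary frequency of 451i cm-1. The optimised structure has a C7-C6 distance of 2.05 Å at the transition state. The forecast of 2.15 Å for C7-C6 is 0.10 Å longer than the calculated value and counts as a hit. On the side of C9 the same structure has a C3-C9 distance of 2.46 Å. The forecast of 2.45 Å for C3-C9 is 0.01 Å shorter than the calculated value and counts as a hit. The product side carries a C7-C6 distance of 1.57 Å at the product end of the path and a C3-C9 distance of 1.59 Å. Back in the imaginary mode, C7-C6 makes up 76% of the stretching of the two forming bonds in the imaginary mode, and C3-C9 makes up 24% of the stretching of the two forming bonds in the imaginary mode.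

Lengths are one way to read a transition state, and the electrons give another. Bond orders are Wiberg bond orders in the IAO basis and charges are IAO charges, at B3LYP-D3(BJ)/def2-SVP. Inside partner A the transition state has a bond order of 1.38 for C7-C4 at the transition state, a bond order of 1.41 for C4-C2 and a bond order of 1.49 for C2-C3. On partner B the transition state has a bond order of 1.39 for C6-C9. Between the partners, partner A has given up 0.14 e of charge at the transition state, and partner B has taken up 0.14 e of charge at the transition state. The orbitals of the separate partners include the HOMO of partner A at -6.0 eV at B3LYP-D3(BJ)/def2-SVP and the LUMO of partner B at -1.5 eV at B3LYP-D3(BJ)/def2-SVP. For the two possible pairings, the gap from the HOMO of partner A to the LUMO of partner B at B3LYP-D3(BJ)/def2-SVP, 4.5 eV, is smaller than the gap from the HOMO of partner B to the LUMO of partner A at B3LYP-D3(BJ)/def2-SVP, 6.7 eV.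

How far have the new bonds come at this point? The transition state has a bond order of 0.47 for C7-C6 at the transition state and a bond order of 0.25 for C3-C9. C7-C6 stands at 48% of its change in bond order, and C3-C9 stands at 27% of its change in bond order. On average the two forming bonds stand at 38% of their change in bond order. The blind forecast that the transition state would be early holds: the saddle point is early.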